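Let us stand at the reactant end of the path and put the two partners on the board, with the reacting atoms labelled: `[CH:9]#[N+:6][S-:2].C/[CH:5]=[N:3]/c1ccc(Cl)cc1>>C[C@H:5]1[CH:9]=[N:6][S:2][N:3]1c1ccc(Cl)cc1`. As drawn, from left to right, this step is a 1,3-dipolar cycloaddition of a nitrile sulfide to an imine. This way round is computed here as a rival to the other one; whether partners of these two kinds take it in an experiment is not said here.

We read the left partner atom by atom. C9 carries one hydrogen and is joined by a triple bond to N6. N6 is joined to S2, and the formal charges stand as plus on N6 and minus on S2. That makes a chain of three heavy atoms, with its ends at C9 and S2. The right partner is the imine. C5 carries a methyl group and one hydrogen and is joined by a double bond to N3. N3 carries a chlorophenyl ring, with the chlorine para to N3.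

Now the other side of the arrow. The product as drawn holds a five-membered ring. Its members are C5, C9, N6, S2 and N3, the methyl group stays on C5, the chlorophenyl ring stays on N3, and the formal charges are gone. Two bonds form: C9-C5 and S2-N3. The carbon end of the chain, C9, bonds to the carbon of the imine, C5. The sulfur end, S2, bonds to the nitrogen of the imine, N3. C5-N3 drops to a single bond. C9-N6 is drawn triple on the left of the arrow and double on the right.

Two things are open for us: where on the path the transition state lies, and how the two new bonds share out their change.

As we walk the path, we fix our terms: energies are given in electronic energy at B3LYP-D3(BJ)/def2-SVP in the gas phase, unless something else is named, and a barrier is counted from the complex of the two partners. Charges are IAO charges and bond orders are Wiberg bond orders in the IAO basis.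

We put a finger on C9-C5 and on S2-N3. 24% into the stretch of the path in which the bonds change, the electronic energy at B3LYP-D3(BJ)/def2-SVP in the gas phase stands at 17.9 kcal/mol above the complex of the two partners; C9-C5 is 2.14 Å long (bond order 0.29), S2-N3 is 2.80 Å long (0.17).

Where does the transition state lie? The transition state comes at 29% of the stretch of the path in which the bonds change. At that saddle point the calculation gives a barrier of 18.4 kcal/mol in electronic energy above the complex of the two partners at B3LYP-D3(BJ)/def2-SVP in the gas phase. Beside it we write a barrier of 23.4 kcal/mol in electronic energy above the complex of the two partners at ωB97M-V/def2-TZVP//B3LYP-D3(BJ)/def2-SVP in the gas phase.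

How much of the bond change has happened there? The two forming bonds have made 32% of their change in bond order at the transition state, on average: by that measure (under 40% early, over 60% late) it is early; where it lies on the way, in per cent of the stretch, is another measure.

Do C9-C5 and S2-N3 change together, or one after the other? Along the path C9-C5 changes before S2-N3. We can place each of the two on the path: C9-C5 is half changed at 33% of the stretch of the path in which the bonds change, and S2-N3 is half changed at 54% of that stretch. Along the path the bonds change in one stage.

We walk on along the path and read C9-C5 and S2-N3 once more. 97% into the stretch of the path in which the bonds change, the electronic energy at B3LYP-D3(BJ)/def2-SVP in the gas phase stands at 10.9 kcal/mol below the complex of the two partners; C9-C5 is 1.53 Å long (bond order 0.97), S2-N3 is 2.00 Å long (0.80). At 97% of that stretch the path is not yet at its end: the energy there lies 6.8 kcal/mol above the minimum at the product end of the path. For the step as a whole the calculation gives a reaction energy of -17.7 kcal/mol in electronic energy between the minima at the two ends of the path at B3LYP-D3(BJ)/def2-SVP in the gas phase. B3LYP-D3(BJ)/def2-SVP puts this step's reaction energy too high: on the same geometries ωB97M-V/def2-TZVP gives -28.0 kcal/mol.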